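Let us put the step on the board: `CC(C)C[C:2]1=[CH:3][C:8](C)(C)[S:6][CH:7]=[CH:9]1>>CC(C)C/[C:2]([CH:3]=[C:8](C)C)=[CH:9]/[CH:7]=[S:6]`. Reading the labels, the one bond that has to break is S6-C8, and the drawing makes no new connection between atoms. The six-membered ring of S6, C7, C9, C2, C3 and C8 opens at that point. What remains is a reshuffling of double bonds. S6-C7 rises to a double bond, C8-C3 rises to a double bond, and C2-C9 rises to a double bond. C3-C2 drops to a single bond, and so does C9-C7.

As drawn, from left to right, this step is a six-electron ring opening of a 2H-thiopyran, in which the bond from sulfur to the saturated ring carbon breaks, to an open-chain thiocarbonyl compound with a cis middle double bond.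

The saddle point and the minima on both sides are optimised at B3LYP-D3(BJ)/def2-SVP, and every other level we write down is a single point on those geometries. So we have two questions for the board. How high is the barrier at each level, and what is the reaction energy? And how far does each barrier lie from the one at the geometry's own level? The setting, unless another is named: electronic energy, B3LYP-D3(BJ)/def2-SVP, the gas phase; a barrier is measured from the reactant at its lowest located minimum.

At the head of our column, the calculation places a 22.5 kcal/mol barrier in electronic energy above the reactant at its lowest located minimum at B3LYP-D3(BJ)/def2-SVP in the gas phase. For the product side we write down a 14.5 kcal/mol reaction energy in electronic energy between the reactant and the product, each at its lowest located minimum at B3LYP-D3(BJ)/def2-SVP in the gas phase.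

Two levels keep the basis set of the optimisation and bring another functional, and we take PBE0-D3(BJ)/def2-SVP next. Here the saddle point comes out with a 26.4 kcal/mol barrier in electronic energy above the reactant at its lowest located minimum at PBE0-D3(BJ)/def2-SVP//B3LYP-D3(BJ)/def2-SVP in the gas phase. The open chain stands at a 19.1 kcal/mol reaction energy in electronic energy between the reactant and the product, each at its lowest located minimum at PBE0-D3(BJ)/def2-SVP//B3LYP-D3(BJ)/def2-SVP in the gas phase. In the margin we note that set against B3LYP-D3(BJ)/def2-SVP, PBE0-D3(BJ)/def2-SVP//B3LYP-D3(BJ)/def2-SVP raises the barrier, counted from the reactant at its lowest located minimum, by 3.9 kcal/mol, both in electronic energy in the gas phase.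

Now we turn to ωB97X-D/def2-SVP. The calculation has a 28.5 kcal/mol barrier in electronic energy above the reactant at its lowest located minimum at ωB97X-D/def2-SVP//B3LYP-D3(BJ)/def2-SVP in the gas phase. Beside it goes a 17.2 kcal/mol reaction energy in electronic energy between the reactant and the product, each at its lowest located minimum at ωB97X-D/def2-SVP//B3LYP-D3(BJ)/def2-SVP in the gas phase. Again we mark the difference: set against B3LYP-D3(BJ)/def2-SVP, ωB97X-D/def2-SVP//B3LYP-D3(BJ)/def2-SVP raises the barrier, counted from the reactant at its lowest located minimum, by 6.0 kcal/mol, both in electronic energy in the gas phase.

Two levels remain, and each brings a new functional and a new basis set. We begin with M06-2X/6-311+G(d,p). Our saddle point now carries a 28.1 kcal/mol barrier in electronic energy above the reactant at its lowest located minimum at M06-2X/6-311+G(d,p)//B3LYP-D3(BJ)/def2-SVP in the gas phase. The product side has a 16.3 kcal/mol reaction energy in electronic energy between the reactant and the product, each at its lowest located minimum at M06-2X/6-311+G(d,p)//B3LYP-D3(BJ)/def2-SVP in the gas phase. The margin gets its note: set against B3LYP-D3(BJ)/def2-SVP, M06-2X/6-311+G(d,p)//B3LYP-D3(BJ)/def2-SVP raises the barrier, counted from the reactant at its lowest located minimum, by 5.6 kcal/mol, both in electronic energy in the gas phase.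

The column closes with ωB97M-V/def2-TZVP. For the breaking of S6-C8 we now write a 30.5 kcal/mol barrier in electronic energy above the reactant at its lowest located minimum at ωB97M-V/def2-TZVP//B3LYP-D3(BJ)/def2-SVP in the gas phase. The open chain comes with an 18.6 kcal/mol reaction energy in electronic energy between the reactant and the product, each at its lowest located minimum at ωB97M-V/def2-TZVP//B3LYP-D3(BJ)/def2-SVP in the gas phase. Our last note in the margin is that set against B3LYP-D3(BJ)/def2-SVP, ωB97M-V/def2-TZVP//B3LYP-D3(BJ)/def2-SVP raises the barrier, counted from the reactant at its lowest located minimum, by 8.0 kcal/mol, both in electronic energy in the gas phase.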